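`C/[N:1]=[C:3](\C)[O:4][c:9]1ccccc1-c1ccco1>>C[N:1]([C:3](C)=[O:4])[c:9]1ccccc1-c1ccco1`

`CCC(=O)c1cccc[c:9]1[O:4]/[C:3](C)=[N:1]/C>>CCC(=O)c1cccc[c:9]1[N:1](C)[C:3](C)=[O:4]`

Each of the two reactions drawn here, read from left to right, is a Chapman rearrangement.

Same core in the 2-furyl member and the propanoyl member: a benzene ring whose carbon C9 carries O4, with O4 joined to C3. C3 holds a methyl group and a double bond to N1, and N1 holds a methyl group of its own. So each reactant is an aryl imidate, with the aryl group on oxygen. Bond changes, the same for both members: C9-N1 forms and C9-O4 breaks. In the drawing, C3-N1 drops to a single bond and O4-C3 rises to a double bond. Both methyl groups stay where they are on C3 and N1.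

The one group that differs sits on the benzene carbon next to C9. That puts it beside an atom that gains one bond and loses another, and on none of the reacting atoms itself. In the 2-furyl member, this group is a five-membered furan ring, joined through the carbon beside its ring oxygen. In the propanoyl member, it is a ketone carbonyl carrying an ethyl chain, joined through the carbonyl carbon.

Products: each is a tertiary amide. N1 ends up carrying its methyl group, the acetyl unit built from C3 and O4, and the benzene ring through C9.

Gaps of 1.0 kcal/mol or less are left uncalled; the energies at both levels rest on the geometries optimised at B3LYP-D3(BJ)/def2-SVP; all barriers here are electronic energies in the gas phase; both members' barriers are counted from the reactant at its lowest located minimum.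

The 2-furyl member comes to a barrier of 40.3 kcal/mol at B3LYP/def2-SVP, the propanoyl member to one of 33.5 kcal/mol: the propanoyl member has the lower barrier, by 6.8 kcal/mol.

At B3LYP-D3(BJ)/def2-SVP the barrier is 39.8 kcal/mol for the 2-furyl member and 33.7 kcal/mol for the propanoyl member; the gap is 6.1 kcal/mol, and the lower barrier is the propanoyl member's.

The barriers move by -0.5 kcal/mol for the 2-furyl member and by +0.2 kcal/mol for the propanoyl member between B3LYP/def2-SVP and B3LYP-D3(BJ)/def2-SVP; with its sign, as the propanoyl member's barrier less the 2-furyl member's, the gap reads -6.8 kcal/mol and then -6.1 kcal/mol: a move of 0.7 kcal/mol.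

Among 178 counted pairs that 132 reactions of the class form, the same change of level moves a barrier by 0.2 kcal/mol in the median and a pair's gap by 0.2 kcal/mol, sizes without sign; eight of ten gaps move by 0.8 kcal/mol or less; the order that is called at B3LYP/def2-SVP, in 94 pairs, stands at B3LYP-D3(BJ)/def2-SVP in 86, is turned round in none and is too close to call in 8; this pair is among those counted.

With a further pair of the class in view, take the gap at B3LYP/def2-SVP as the estimate of the gap at B3LYP-D3(BJ)/def2-SVP, usually to within 0.8 kcal/mol; a barrier's own median move, 0.2 kcal/mol, does not exceed a gap's 0.2 kcal/mol; these numbers are on the change of level alone, not on how true either level is.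

Here the gap moves by 0.7 kcal/mol, which is within the allowance of 0.8 kcal/mol; the order of the two holds, with the propanoyl member the lower at B3LYP/def2-SVP as at B3LYP-D3(BJ)/def2-SVP.

How often such an estimate holds was counted on some computed cases of the class; for further cases it may hold less often.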